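Bonds to make and break, by label, in `O=[C:7]([N:3]=[N+:8]=[N-:5])[CH2:4]CCc1ccccc1>>[N:5]#[N:8].O=[C:7]=[N:3][CH2:4]CCc1ccccc1`: C4-N3 has to form, C4-C7 and N3-N8 have to break. As drawn, from left to right, this step is a Curtius rearrangement. Note to self, start with what the reactant is. It is one molecule, an acyl azide. C7 is the carbonyl carbon, and it carries the oxygen, N3 of the azide group and the methylene carbon C4. The azide group is a chain of three nitrogens, N3, N8 and N5, drawn with the formal plus charge on N8 and the formal minus charge on N5. C4 carries two hydrogens and the rest of the tail: two further methylene groups, then a phenyl ring of six carbons. None of the tail beyond C4 carries a reacting bond, and the ring stays as drawn on both sides of the arrow.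

One molecule goes in, two come out. C4 is bonded to C7 on the left and to N3 on the right, and it keeps its hydrogens and its tail through the shift. N8 and N5 split off as `[N:5]#[N:8]` when N3-N8 breaks, and N8-N5 rises to a triple bond; that small product carries no formal charges. The other product is the isocyanate `O=[C:7]=[N:3][CH2:4]CCc1ccccc1`. What is new in it: C7-N3 rises to a double bond, so C7 now bears two double bonds, to oxygen and to N3, and holds no carbon at all, while N3 bears C4.

The geometries come from B3LYP-D3(BJ)/def2-SVP; the barriers, electronic energies in the gas phase, count from the reactant at its lowest located minimum. This step's barrier is 36.3 kcal/mol at B3LYP-D3(BJ)/def2-SVP and 30.7 kcal/mol at B3LYP-D3(BJ)/def2-TZVP: it moves by -5.6 kcal/mol. In its class, 203 steps computed alike, the same change comes to -5.7 kcal/mol in the median and to between -6.8 kcal/mol and -5.2 kcal/mol in eight of ten: this step lies inside that span. Add the class's median to a barrier at B3LYP-D3(BJ)/def2-SVP: in eight of ten or more of these steps the sum lay within 1.1 kcal/mol of the barrier at B3LYP-D3(BJ)/def2-TZVP; on a next step of the class allow for as much. For this step the sum is 30.6 kcal/mol and the barrier at B3LYP-D3(BJ)/def2-TZVP 30.7 kcal/mol: 0.1 kcal/mol apart, within the allowance.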